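The nitrone `CC[N+:7](=[CH2:8])[O-:9]` carries an ethyl group on N7, and N7 bears the positive formal charge. On one side of N7 stands O9 with the negative formal charge; on the other side stands C8, a bare methylene end. The partner `C[CH:6]=[CH2:3]` is propene, with its methyl group on C6 and only hydrogens on C3. Drawn in full, the step is `CC[N+:7](=[CH2:8])[O-:9].C[CH:6]=[CH2:3]>>CC[N:7]1[CH2:8][CH2:3][C@H:6](C)[O:9]1`.

As drawn, from left to right, this step is a 1,3-dipolar cycloaddition of a nitrone to an alkene.

Two new bonds are drawn: C8-C3 closes on one side of the pair, and O9-C6 closes on the other. C8-N7 drops to a single bond, and C3-C6 drops to a single bond. The product is a five-membered ring of N7, C8, C3, C6 and O9, with the ethyl group on N7 and the methyl group on C6.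

How high should the climb be? The forecaster reasoned that the barrier would depend on the frontier-orbital gap between an unactivated alkene and an unactivated nitrone. It expected a barrier above that of an electron-poor alkene. It reasoned that the methyl group on C6 would raise the barrier slightly. And where should the step end? The forecaster reasoned that two pi bonds would become two sigma bonds, so the step should be strongly exothermic. It also expected the nitrone's lost stabilisation to hold that energy release back.

From here on, the level is ωB97M-V/def2-TZVP//B3LYP-D3(BJ)/def2-SVP in the gas phase, the energies are given in electronic energy and a barrier is counted from the separated molecules, unless something else is named. The calculation finds a barrier that comes to 11.3 kcal/mol above the separated molecules, in electronic energy at ωB97M-V/def2-TZVP//B3LYP-D3(BJ)/def2-SVP in the gas phase. The blind forecast of 15.5 kcal/mol for the barrier in electronic energy above the separated molecules at ωB97M-V/def2-TZVP//B3LYP-D3(BJ)/def2-SVP in the gas phase was 4.2 kcal/mol too high.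

Now the kind of energy. Zero-point energy is the vibrational energy that a molecule keeps even at absolute zero. With that term included, the climb comes to a barrier that comes to 12.9 kcal/mol above the separated molecules, in electronic energy with zero-point energy at ωB97M-V/def2-TZVP//B3LYP-D3(BJ)/def2-SVP in the gas phase. Enthalpy brings a barrier that comes to 12.1 kcal/mol above the separated molecules, in enthalpy at ωB97M-V/def2-TZVP//B3LYP-D3(BJ)/def2-SVP in the gas phase. The next kind gives a barrier that comes to 25.2 kcal/mol above the separated molecules, in free energy (harmonic, 1 atm) at ωB97M-V/def2-TZVP//B3LYP-D3(BJ)/def2-SVP in the gas phase. Treating the low modes separately gives a barrier that comes to 25.4 kcal/mol above the separated molecules, in free energy (low modes after Grimme, 1 atm) at ωB97M-V/def2-TZVP//B3LYP-D3(BJ)/def2-SVP in the gas phase. A change of standard state brings a barrier that comes to 23.3 kcal/mol above the separated molecules, in free energy (harmonic, 1 M) at ωB97M-V/def2-TZVP//B3LYP-D3(BJ)/def2-SVP in the gas phase. Both changes at once give a barrier that comes to 23.5 kcal/mol above the separated molecules, in free energy (low modes after Grimme, 1 M) at ωB97M-V/def2-TZVP//B3LYP-D3(BJ)/def2-SVP in the gas phase.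

The electronic method is the next thing a chemist can vary. Level after level on the same structures (the saddle point and the minima on both sides, from B3LYP-D3(BJ)/def2-SVP), the barrier in electronic energy above the separated molecules in the gas phase reads 6.1 kcal/mol at B3LYP-D3(BJ)/def2-SVP, 10.7 kcal/mol at B3LYP-D3(BJ)/def2-TZVP, 11.4 kcal/mol at ωB97X-D/6-311+G(d,p), 8.6 kcal/mol at ωB97X-D/def2-SVP and 11.3 kcal/mol at ωB97M-V/def2-TZVP. Three of those moves can be spelled out. Going from B3LYP-D3(BJ)/def2-SVP to ωB97X-D/def2-SVP//B3LYP-D3(BJ)/def2-SVP, in electronic energy in the gas phase, raises the barrier, counted from the separated molecules, by 2.5 kcal/mol. Going from B3LYP-D3(BJ)/def2-SVP to B3LYP-D3(BJ)/def2-TZVP//B3LYP-D3(BJ)/def2-SVP, in electronic energy in the gas phase, raises the barrier, counted from the separated molecules, by 4.6 kcal/mol. Going from B3LYP-D3(BJ)/def2-SVP to ωB97X-D/6-311+G(d,p)//B3LYP-D3(BJ)/def2-SVP, in electronic energy in the gas phase, raises the barrier, counted from the separated molecules, by 5.3 kcal/mol.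

Solvent comes last. Going from the gas phase to the SMD (solvation model based on density) continuum model of toluene at B3LYP-D3(BJ)/def2-SVP, in electronic energy, raises the barrier, counted from the separated molecules, by 1.2 kcal/mol. Going from the gas phase to a conductor-like polarizable continuum model of toluene at B3LYP-D3(BJ)/def2-SVP, in electronic energy, raises the barrier, counted from the separated molecules, by 1.5 kcal/mol. Going from the gas phase to the SMD (solvation model based on density) continuum model of acetonitrile at B3LYP-D3(BJ)/def2-SVP, in electronic energy, raises the barrier, counted from the separated molecules, by 2.0 kcal/mol. Going from the gas phase to a conductor-like polarizable continuum model of acetonitrile at B3LYP-D3(BJ)/def2-SVP, in electronic energy, raises the barrier, counted from the separated molecules, by 2.8 kcal/mol.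

That leaves the end of the step. The path closes with a reaction energy that comes to -31.5 kcal/mol between the minima at the two ends of the path, in electronic energy at ωB97M-V/def2-TZVP//B3LYP-D3(BJ)/def2-SVP in the gas phase. The geometry's own level gives a reaction energy that comes to -26.2 kcal/mol between the minima at the two ends of the path, in electronic energy at B3LYP-D3(BJ)/def2-SVP in the gas phase. The calculation also holds a reaction energy that comes to -35.9 kcal/mol between the separate, relaxed molecules of the two sides, in electronic energy at ωB97M-V/def2-TZVP//B3LYP-D3(BJ)/def2-SVP in the gas phase. The blind forecast of -28.0 kcal/mol for the reaction energy in electronic energy between the separate, relaxed molecules of the two sides at ωB97M-V/def2-TZVP//B3LYP-D3(BJ)/def2-SVP in the gas phase was 7.9 kcal/mol too high.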